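Which groups sit at the reacting atoms of `[CH3:4][OH:7].CC(C)[N:2]=[C:5](C)C>>[CH2:4]=[O:7].CC(C)[NH:2][CH:5](C)C`? Two methyl groups stand on C5 and an isopropyl group on N2, the two atoms of the imine's double bond; C4 carries three hydrogens, H4 among them, and O7 carries H7.

As drawn, from left to right, this step is an uncatalysed transfer of two hydrogens from an alcohol to an imine.

Which molecules stand on each side? On the left are methanol, `CO`, and the imine `CC(C)=NC(C)C`. On the right are formaldehyde, `C=O`, and the amine `CC(C)NC(C)C`, diisopropylamine.

Which bonds are new and which are gone? H4-C4 breaks and H4-C5 forms; O7-H7 breaks and H7-N2 forms. C4-O7 rises to a double bond and C5-N2 drops to a single bond.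

What sits at these atoms on the product side? C4 carries two hydrogens and O7 carries none. C5, with the former H4 and its two methyl groups, is now a second isopropyl group on N2, and N2 carries the former H7.

Electronic energies in the gas phase are used throughout; both levels are run on one set of geometries, from B3LYP-D3(BJ)/def2-SVP; reaction energies are differences between the separate, relaxed molecules of the two sides.

This step's reaction energy is 0.9 kcal/mol at B3LYP-D3(BJ)/def2-SVP and 1.8 kcal/mol at ωB97M-V/def2-TZVP; that is a shift of +0.9 kcal/mol.

Over 168 counted steps of this class, the shift has its median at +1.7 kcal/mol; +0.2 kcal/mol to +2.8 kcal/mol holds eight of ten; among those counted, this step lies inside that span.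

For a further step of this class, the estimate of the reaction energy at ωB97M-V/def2-TZVP is the value at B3LYP-D3(BJ)/def2-SVP plus 1.7 kcal/mol, with a margin of 1.5 kcal/mol, as far as that span reaches from the median; the margin is on the shift between the two levels alone, not on how accurate either level is.

Applied to this step, the rule turns 0.9 kcal/mol into 2.6 kcal/mol (plus 1.7 kcal/mol); at ωB97M-V/def2-TZVP the calculation gives 1.8 kcal/mol, a gap of 0.8 kcal/mol, inside the margin.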